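What is the barrier of the step below, and how far does its number depend on the kind of energy and the level of theory quoted? The reaction as drawn is `CC(=O)OC[C@@H:2]1[O:3][C:1](=O)[C:4]1(C)C>>CC(=O)OC[CH:2]=[O:3].C[C:4](C)=[C:1]=O`. C4 carries two methyl groups, C1 carries the carbonyl oxygen, and C2 carries one hydrogen and a methylene group that leads on to the ester group. The reactant holds a four-membered ring, made up of C1, O3, C2 and C4. Reading across the arrow, C4-C2 breaks and O3-C1 breaks, while C4-C1 rises to a double bond and C2-O3 rises to a double bond. The step drawn here, read from left to right, is a [2+2] cycloreversion of a beta-lactone to a ketene and a carbonyl compound. How high is the saddle point between the two sides, and what becomes of that height from one kind of energy to the next and from one level to another? What separates the two ends of the step?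

Barriers are counted from the reactant at its lowest located minimum; unless something else is named they are given in electronic energy, in the gas phase, at ωB97M-V/def2-TZVP//B3LYP-D3(BJ)/def2-SVP. The climb to the saddle point comes out as a barrier of 60.6 kcal/mol in electronic energy above the reactant at its lowest located minimum at ωB97M-V/def2-TZVP//B3LYP-D3(BJ)/def2-SVP in the gas phase. The first correction is the energy that the vibrations keep at rest. It leaves the step with a barrier of 57.5 kcal/mol in electronic energy with zero-point energy above the reactant at its lowest located minimum at ωB97M-V/def2-TZVP//B3LYP-D3(BJ)/def2-SVP in the gas phase. The next entry in the series is a barrier of 57.8 kcal/mol in enthalpy above the reactant at its lowest located minimum at ωB97M-V/def2-TZVP//B3LYP-D3(BJ)/def2-SVP in the gas phase. Then comes a barrier of 57.2 kcal/mol in free energy (harmonic, 1 atm) above the reactant at its lowest located minimum at ωB97M-V/def2-TZVP//B3LYP-D3(BJ)/def2-SVP in the gas phase. The treatment of low modes after Grimme gives each vibration an entropy between that of a harmonic oscillator and that of a free rotor, the closer to the rotor the softer the vibration, while zero-point energy and enthalpy stay harmonic. That treatment yields a barrier of 57.1 kcal/mol in free energy (low modes after Grimme, 1 atm) above the reactant at its lowest located minimum at ωB97M-V/def2-TZVP//B3LYP-D3(BJ)/def2-SVP in the gas phase. The standard state is the last item in the series. With it changed, the calculation arrives at a barrier of 57.2 kcal/mol in free energy (harmonic, 1 M) above the reactant at its lowest located minimum at ωB97M-V/def2-TZVP//B3LYP-D3(BJ)/def2-SVP in the gas phase. The treatment of low modes then brings a barrier of 57.1 kcal/mol in free energy (low modes after Grimme, 1 M) above the reactant at its lowest located minimum at ωB97M-V/def2-TZVP//B3LYP-D3(BJ)/def2-SVP in the gas phase.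

Now the same geometries go to other levels. Side by side, the barrier in electronic energy above the reactant at its lowest located minimum in the gas phase, always with the saddle point and the minima on both sides as optimised at B3LYP-D3(BJ)/def2-SVP, comes to 55.3 kcal/mol at B3LYP-D3(BJ)/def2-SVP, 60.4 kcal/mol at M06-2X/6-311+G(d,p), 60.0 kcal/mol at M06-2X/def2-TZVP, 61.3 kcal/mol at PBE0-D3(BJ)/def2-SVP and 60.6 kcal/mol at ωB97M-V/def2-TZVP. Each of these can be set against the level of the geometry itself. On that comparison, going from B3LYP-D3(BJ)/def2-SVP to M06-2X/6-311+G(d,p)//B3LYP-D3(BJ)/def2-SVP, in electronic energy in the gas phase, raises the barrier, counted from the reactant at its lowest located minimum, by 5.0 kcal/mol. In the same way, going from B3LYP-D3(BJ)/def2-SVP to M06-2X/def2-TZVP//B3LYP-D3(BJ)/def2-SVP, in electronic energy in the gas phase, raises the barrier, counted from the reactant at its lowest located minimum, by 4.7 kcal/mol. Lastly, going from B3LYP-D3(BJ)/def2-SVP to PBE0-D3(BJ)/def2-SVP//B3LYP-D3(BJ)/def2-SVP, in electronic energy in the gas phase, raises the barrier, counted from the reactant at its lowest located minimum, by 5.9 kcal/mol.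

There remains the step as a whole, from the reactant to the two products. For this the calculation provides a reaction energy of 29.2 kcal/mol in electronic energy between the minima at the two ends of the path at B3LYP-D3(BJ)/def2-SVP in the gas phase. Beside it stands a reaction energy of 32.7 kcal/mol in electronic energy between the minima at the two ends of the path at ωB97M-V/def2-TZVP//B3LYP-D3(BJ)/def2-SVP in the gas phase.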